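How far have the new carbon-carbon bonds come, and how far the old ring bonds, at the moment this system crosses its saddle point? Start with the step on the board: `Br[c:9]1nc[cH:8][n:1][n:4]1.Clc1ccccc1C[C:5]#[CH:7]>>Clc1ccccc1C[c:5]1[cH:8]cn[c:9](Br)[cH:7]1.[N:1]#[N:4]`. Partner A is `Br[c:9]1nc[cH:8][n:1][n:4]1`, which bears N1, N4, C8 and C9, and partner B is `[CH:7]#[C:5]Cc1ccccc1Cl`, which bears C5 and C7. The step drawn here, read from left to right, is a Diels-Alder reaction of a triazine or pyridazine with an alkyne in which dinitrogen leaves in the same kinetic step. From the saddle point the path followed at this level leads down to the aromatic ring and dinitrogen and passes the bicyclic adduct's geometry without stopping at a minimum.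

Now read the structures with me. Partner A is a six-membered ring with three nitrogen atoms in it. Bromine sits on C9, and hydrogen sits on C8. Partner B holds its triple bond between C5 and C7. C7 carries hydrogen, and C5 carries a methylene group that leads to a chlorinated benzene ring. What has to happen? Two bonds form, C9-C7 and C8-C5. Two bonds break, C9-N4 and N1-C8, and that frees N1 and N4 as dinitrogen. So you have three questions to put. Do the two new bonds grow at one pace, even though one ring carbon carries bromine and the other hydrogen? Do the ring bonds give way alongside them, or do they wait? And which partner gives up electrons on the way?

Go to the transition state and take the new contacts first. In the optimised structure, C9-C7 at the transition state, 2.13 Å, is shorter than C8-C5, 2.17 Å. Now the ring bonds. The ring starts out with a C9-N4 distance of 1.33 Å at the reactant end of the path and an N1-C8 distance of 1.33 Å. At the saddle point, C9-N4 at the transition state, 1.39 Å, and N1-C8, 1.38 Å, are about the same.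

For progress, you turn to bond orders. The bond orders are of Wiberg's kind, in the IAO basis and the charges are IAO charges, at B3LYP-D3(BJ)/def2-SVP. On the forming side, C9-C7 stands at 27% of its change in bond order at the transition state, and C8-C5 stands at 25% of its change in bond order. Along the path C9-C7 and C8-C5 change together. On the breaking side, C9-N4 stands at 17% of its change in bond order at the transition state, and N1-C8 stands at 16% of its change in bond order. What about the sequence across the two sets of bonds? Here, along the path C9-N4 lags behind C9-C7, and along the path C8-C5 changes before N1-C8.

Where between the two ends does this point lie? The four forming and breaking bonds have made 21% of their change in bond order on average at the transition state, and the transition state is early. What shape has the whole path? The path runs in two stages through a single transition state, with no minimum between them. And the electrons? Partner B has given up 0.09 e of charge at the transition state, and partner A has taken up 0.09 e of charge at the transition state.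

Now you can ask how high the climb is. Unless something else is named, an energy here is a free energy (low modes after Grimme, 1 M) at ωB97M-V/def2-TZVP on geometries from B3LYP-D3(BJ)/def2-SVP in the gas phase and a barrier is counted from the complex of the two partners. For this saddle point the calculation gives a barrier that comes to 31.9 kcal/mol above the complex of the two partners, in free energy (low modes after Grimme, 1 M) at ωB97M-V/def2-TZVP//B3LYP-D3(BJ)/def2-SVP in the gas phase. Where does the step end? It ends with a reaction energy of -98.1 kcal/mol between the minima at the two ends of the path, in free energy (low modes after Grimme, 1 M) at ωB97M-V/def2-TZVP//B3LYP-D3(BJ)/def2-SVP in the gas phase.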